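What changes in this step, and what does it cost? `[O:2]([C:6](=[O:9])N(C(=S)SC1CCN(C)CC1)C[C@@H]1CCS(=O)(=O)C1)[C:3](C)([CH3:4])C>>C1CS(=O)(=O)C[C@@H]1CN(C(=S)SC1CCN(CC1)C)[C:6]([OH:9])=[O:2].[CH2:4]=[C:3](C)C`

Look first at C6. It carries the double-bonded O9, the single-bonded O2 and a nitrogen. That nitrogen also bears a thiocarbonyl carbon and a methylene group on the sulfone ring. O2 joins C6 to C3, a tertiary carbon with two methyl groups and the methyl carbon C4. H4 is one of the hydrogens on C4.

The reaction is a loss of isobutene from a tert-butyl carbamate.

Compare the two sides of the drawing. Two bonds break, O2-C3 and C4-H4, and one forms, O9-H4. C6-O9 drops to a single bond, C6-O2 becomes a double bond, and C3-C4 turns into a double bond.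

Here is what a forecaster reasoned from the structures alone. The forecaster reasoned that tertiary C3 could carry positive charge. It expected O2-C3 to be stretched very strongly at the saddle point, well beyond the progress of the proton transfer. The forecaster pictured a transition state like a tight ion pair. H4 should be in flight there, with C4-H4 stretched to a smaller degree. For the barrier, the forecaster thought about the nitrogen. Its lone pair should be shared with the thiocarbonyl group. That sharing should make the departing group better at leaving and O9 a weaker base. The forecaster expected a mild net lowering of the barrier against an ordinary carbamate.

Now the geometry. The two bonds that break show O2-C3 measuring 1.47 Å at the reactant end of the path and a C4-H4 distance of 1.09 Å at the start of the path. Set beside these, the computed structure has an O9-H4 distance of 1.53 Å and O2-C3 at 2.43 Å and C4-H4 at 1.21 Å at the saddle. The guess of 2.32 Å for O2-C3 came out 0.11 Å too short. For the carbon-hydrogen distance, the guess of 1.28 Å for C4-H4 ended up 0.07 Å too long.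

How far has each bond changed? GFN2-xTB provided the bond orders, of Wiberg's kind. The two breaking bonds carry an O2-C3 bond order of 0.08 at the transition state and a C4-H4 bond order of 0.59, and the forming one carries an O9-H4 bond order of 0.20. The three remaining bonds of the reacting set show a C6-O9 bond order of 1.38, a C6-O2 bond order of 1.57 and a C3-C4 bond order of 1.36.

That leaves the cost. Gas-phase electronic energy is meant, counted from the reactant-side minimum. The neural network potential OrbMol v2 provided the energies and structures. The potential aims to copy ωB97M-V in def2-TZVPD. A small network taught on like steps at the potential's target DFT level adjusted the electronic energies and left the geometries unchanged. The climb comes out as a barrier of 38.2 kcal/mol. On its height, the blind guess of 37.0 kcal/mol for the barrier lay 1.2 kcal/mol too low. For the acid and isobutene on the product side, the computation returns a reaction energy that comes to 12.7 kcal/mol, from one end of the path to the other, where the products stay together as one complex. One starting conformer underlies the barrier. Zero-point energy is left out of the electronic energies, while a hydrogen moves in this step.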